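How do I read this step from its structures, and how far is its reaction energy corrected?

Start with the drawing, and look at what sits on or next to the atoms that react: `Cl[C:3]([CH:2]=[CH2:8])=[CH2:6].c1ccc([C:5](c2ccccc2)=[S:4])cc1>>Cl[C:3]1=[CH:2][CH2:8][C:5](c2ccccc2)(c2ccccc2)[S:4][CH2:6]1`. The left side holds two molecules. The thiocarbonyl compound `[S:4]=[C:5](c1ccccc1)c1ccccc1` has a carbon-sulfur double bond, C5-S4, and two phenyl groups sit on C5. The diene `[CH2:8]=[CH:2][C:3](=[CH2:6])Cl` is a chain of four carbons, C6, C3, C2 and C8, with double bonds at C3-C6 and C8-C2, and each end of the chain, C6 and C8, is a methylene end. Its chlorine sits on C3, right next to C6, and C2, next to C8, bears one hydrogen. The right side holds one molecule, `ClC1=CCC(c2ccccc2)(c2ccccc2)SC1`, with a six-membered ring of five carbons and one sulfur.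

The step drawn here, read from left to right, is a hetero-Diels-Alder reaction of a diene with a thiocarbonyl compound.

Now take the changes bond by bond. Two bonds form: C8-C5 joins one methylene end to the carbon with the phenyl groups, and C6-S4 joins the other methylene end to sulfur. Both new bonds lie in the ring of the product. No bond breaks outright. C5-S4 drops to a single bond, and so do C3-C6 and C8-C2. C2-C3, drawn single in the diene, rises to a double bond, and the chlorine stands on that new double bond.

Throughout this class two molecules become one; the two reaction energies told here are taken between the separate, relaxed molecules of the two sides, as the product side's energy less the reactant side's; the geometries, the harmonic frequencies and the energies all come from one level, B3LYP-D3(BJ)/def2-SVP in the gas phase. For this step the calculation gives a reaction energy of -32.7 kcal/mol in electronic energy and of -29.0 kcal/mol with zero-point energy: its correction is +3.7 kcal/mol. Zero-point energy is what vibrations hold even at absolute zero, and the correction is its change from the reactant side to the product side; where two molecules join, part of their translation and rotation turns into new vibrations, which add to the product side's zero-point energy. Over all 30,156 computed steps in which two molecules become one, whatever their class, none larger than 28 non-hydrogen atoms, the middle one of the corrections is +4.5 kcal/mol; four in five stay between +3.4 kcal/mol and +5.6 kcal/mol; without a class to go by, the rule by the count of molecules gives the estimate: the electronic reaction energy plus 4.5 kcal/mol, with a margin of 1.1 kcal/mol. That margin comes from the classes counted, most of them cycloadditions, and holds less often outside them. For the 160 steps counted in this class alone the correction has a median of +3.9 kcal/mol and spans +3.1 kcal/mol to +4.7 kcal/mol in four cases of five; the step told here stands inside that range. For a further step of the class: add 3.9 kcal/mol to its electronic reaction energy to obtain the one with zero-point energy; margin 0.8 kcal/mol, and at least four in five of the counted corrections lie that near the median; the margins told here describe the correction's spread, not the reaction energy's accuracy. Worked on this step, the rule by the count of molecules gives -28.2 kcal/mol; the calculation has -29.0 kcal/mol; the two lie 0.8 kcal/mol apart, inside the count's margin of 1.1 kcal/mol. Worked with the class's median, -32.7 kcal/mol plus 3.9 kcal/mol comes to -28.8 kcal/mol, which lies 0.2 kcal/mol from the computed -29.0 kcal/mol, inside the class's margin of 0.8 kcal/mol; here the class's rule comes nearer.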